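Notes to self, bonds first, for `COC(=O)[c:4]1[n:10][cH:6][cH:3][n:2][n:8]1.C[C:11](C)=[CH2:5]>>COC(=O)[C@:4]12[N:10]=[CH:6][C@H:3]([N:2]=[N:8]1)[CH2:5][C:11]2(C)C`: C4-C11 and C3-C5 are the two new bonds, and no pair of atoms bonded on the left ends up unbonded on the right.

In the six-membered ring of `COC(=O)[c:4]1[n:10][cH:6][cH:3][n:2][n:8]1`, C4 carries the ester group and stands between N8 and N10. C3 is the ring carbon across from it, bonded to N2 and C6 and bearing a hydrogen. The partner `[CH2:5]=[C:11](C)C` brings C11, which bears the two methyl groups, and the methylene end C5. C4 bonds to C11 and C3 bonds to C5, so the two alkene carbons bridge the opposite ring carbons. C11-C5 drops to a single bond. Inside the old ring, C4-N8, C4-N10, N2-C3 and C6-C3 drop to single bonds, while N8-N2 and N10-C6 rise to double bonds. The product `COC(=O)[C@@:4]12[N:10]=[CH:6][C@@H:3]([CH2:5][C:11]1(C)C)[N:2]=[N:8]2` has C4 and C3 as bridgeheads, joined by three two-atom bridges: N10 and C6, N8 and N2, C11 and C5. As drawn, from left to right, this step is a Diels-Alder reaction of an azine with an alkene or allene.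

What is open: how high is the saddle point between these two sides, and how far does that number differ from one level of theory to another? The saddle point and the minima on both sides were optimised at B3LYP-D3(BJ)/def2-SVP in gas phase; each other level here is a single point on those structures. One convention to keep straight: what follows is electronic energy at B3LYP-D3(BJ)/def2-SVP in the gas phase, with each barrier counted from the separated molecules, wherever nothing else is named.

Shifts come first. The opening comparison keeps the basis set of the optimisation and swaps the functional: set against B3LYP-D3(BJ)/def2-SVP, PBE0-D3(BJ)/def2-SVP//B3LYP-D3(BJ)/def2-SVP lowers the barrier, counted from the separated molecules, by 3.1 kcal/mol; both barriers are in electronic energy in the gas phase. The second comparison swaps both the method name and the basis set: set against B3LYP-D3(BJ)/def2-SVP, ωB97X-D/6-311+G(d,p)//B3LYP-D3(BJ)/def2-SVP raises the barrier, counted from the separated molecules, by 5.1 kcal/mol; both barriers are in electronic energy in the gas phase. The third keeps the method of the second and takes another basis set: set against B3LYP-D3(BJ)/def2-SVP, ωB97X-D/def2-TZVP//B3LYP-D3(BJ)/def2-SVP raises the barrier, counted from the separated molecules, by 7.8 kcal/mol; both barriers are in electronic energy in the gas phase.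

Now the barriers themselves, in the same order of levels. The barrier in electronic energy above the separated molecules in the gas phase, always with the saddle point and the minima on both sides as optimised at B3LYP-D3(BJ)/def2-SVP, comes to 12.3 kcal/mol at B3LYP-D3(BJ)/def2-SVP, 9.2 kcal/mol at PBE0-D3(BJ)/def2-SVP, 17.4 kcal/mol at ωB97X-D/6-311+G(d,p) and 20.1 kcal/mol at ωB97X-D/def2-TZVP.

Remaining question: where does the bicyclic product lie against the two separated reactants, in that same order of levels? The reaction comes out with a -14.7 kcal/mol reaction energy between the separate, relaxed molecules of the two sides, in electronic energy at B3LYP-D3(BJ)/def2-SVP in the gas phase. Next comes a -23.9 kcal/mol reaction energy between the separate, relaxed molecules of the two sides, in electronic energy at PBE0-D3(BJ)/def2-SVP//B3LYP-D3(BJ)/def2-SVP in the gas phase. The third entry is a -17.8 kcal/mol reaction energy between the separate, relaxed molecules of the two sides, in electronic energy at ωB97X-D/6-311+G(d,p)//B3LYP-D3(BJ)/def2-SVP in the gas phase. The fourth entry is a -14.7 kcal/mol reaction energy between the separate, relaxed molecules of the two sides, in electronic energy at ωB97X-D/def2-TZVP//B3LYP-D3(BJ)/def2-SVP in the gas phase.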